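Can you take me through this step: `C/[N:6]=[C:9](C)/[CH:2]=[C:1](/F)[CH3:3]>>C[NH:6]/[C:9](C)=[CH:2]\[C:1](F)=[CH2:3]`?

Gladly. Let us read the drawing atom by atom, starting from the left of the reactant, `C/[N:6]=[C:9](C)/[CH:2]=[C:1](\[CH3:3])F`. N6 carries a methyl group and stands double-bonded to C9. C9 carries a second methyl group and is joined to C2, which holds one hydrogen. C2 is double-bonded to C1, and C1 bears the fluorine and the methyl carbon C3. H3 is one of the three hydrogens on C3. Walk along the chain from C3 to N6 and you pass C3, C1, C2, C9 and N6, five atoms in all.

Now compare the product, `[CH2:3]=[C:1](F)/[CH:2]=[C:9](/C)[NH:6]C`. The former H3 stands on N6, which keeps its methyl group. C3 is left as a methylene end on C1, and the fluorine stays on C1. H3-N6 forms and H3-C3 breaks. The drawing moves the double bonds as well: C3-C1 rises to a double bond, C2-C9 rises to a double bond, C1-C2 drops to a single bond and C9-N6 drops to a single bond.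

As drawn, from left to right, this step is a [1,5] sigmatropic shift of hydrogen from a methyl group, cis to the imine carbon and facing the lone pair of nitrogen, to the nitrogen of a 1-azadiene, giving a dienamine.

To follow the path we need two conventions. Unless something else is named, barriers are counted from the minimum at the reactant end of the path and given in electronic energy, in the gas phase, at B3LYP-D3(BJ)/def2-SVP. The bond orders are of Wiberg's kind, in the IAO basis and the charges are IAO charges.

Three things are open, and we take them in turn. Where does the transition state lie? The transition state comes at 42% of the stretch of the path in which the bonds change. Now look at the two bonds to H3, H3-C3 and H3-N6, at that same point: once 42% of the stretch of the path in which the bonds change lies behind, the electronic energy at B3LYP-D3(BJ)/def2-SVP in the gas phase has come to 22.3 kcal/mol above the minimum at the reactant end of the path; H3-N6 measures 1.32 Å (bond order 0.44), H3-C3 measures 1.40 Å (0.44).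

How high is the barrier? The calculation gives a barrier that comes to 22.3 kcal/mol above the minimum at the reactant end of the path, in electronic energy at B3LYP-D3(BJ)/def2-SVP in the gas phase. Beside it stands a barrier that comes to 25.8 kcal/mol above the minimum at the reactant end of the path, in electronic energy at ωB97M-V/def2-TZVP//B3LYP-D3(BJ)/def2-SVP in the gas phase.

How far have the bond changes come at the transition state? Judged by how far the bond changes have come at the transition state, 51% on average (under 40% early, over 60% late), the transition state is central; the per cent of the stretch says where it lies on the way, which is another measure. The path runs in one stage.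

Now go on along the path, beyond the transition state. Look again at H3-N6 and H3-C3: once 74% of the stretch of the path in which the bonds change lies behind, the electronic energy at B3LYP-D3(BJ)/def2-SVP in the gas phase has come to 11.1 kcal/mol above the minimum at the reactant end of the path; H3-N6 measures 1.03 Å (bond order 0.78), H3-C3 measures 1.78 Å (0.10). From the point at 74% of that stretch the energy has 9.3 kcal/mol yet to fall to the minimum at the product end of the path. The step has a 1.8 kcal/mol reaction energy between the minima at the two ends of the path, in electronic energy at B3LYP-D3(BJ)/def2-SVP in the gas phase.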